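`C[C:1]1=[CH:9][CH:10]=[C:5](C(F)F)[CH2:3][S:2](=O)(=O)[CH2:7]1`

The reactant holds a ring of seven atoms. In it, S2, which carries two oxygen atoms, stands between two methylene carbons, C3 and C7. C3 is bonded to C5, the carbon that bears the difluoromethyl group; C7 is bonded to C1, the carbon that bears the methyl group. C9 and C10 link C1 to C5, with double bonds drawn at C9-C1 and C5-C10. The reaction as drawn is `C[C:1]1=[CH:9][CH:10]=[C:5](C(F)F)[CH2:3][S:2](=O)(=O)[CH2:7]1>>C[C:1](/[CH:9]=[CH:10]\[C:5](C(F)F)=[CH2:3])=[CH2:7].O=[S:2]=O`. The step drawn here, read from left to right, is a cheletropic loss of sulfur dioxide from a 2,7-dihydrothiepine 1,1-dioxide to a hexa-1,3,5-triene whose middle double bond is cis along the chain. The bonds C3-S2 and C7-S2 break, and the sulfur atom leaves with its two oxygen atoms. C3-C5, C10-C9 and C1-C7 rise to double bonds; C5-C10 and C9-C1 drop to single bonds. How high does the saddle point of this step stand? And what becomes of that number when the kind of energy or the starting point of the count changes?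

Unless something else is named, an energy here is an electronic energy at ωB97M-V/def2-TZVP on geometries from B3LYP-D3(BJ)/def2-SVP in the gas phase, and a barrier is counted from the reactant at its lowest located minimum. The calculation finds a barrier of 38.5 kcal/mol above the reactant at its lowest located minimum, in electronic energy at ωB97M-V/def2-TZVP//B3LYP-D3(BJ)/def2-SVP in the gas phase. Zero-point energy comes next, and with it the step has a barrier of 36.0 kcal/mol above the reactant at its lowest located minimum, in electronic energy with zero-point energy at ωB97M-V/def2-TZVP//B3LYP-D3(BJ)/def2-SVP in the gas phase. In enthalpy, the step shows a barrier of 36.4 kcal/mol above the reactant at its lowest located minimum, in enthalpy at ωB97M-V/def2-TZVP//B3LYP-D3(BJ)/def2-SVP in the gas phase. Free energy is the next kind, with a barrier of 35.3 kcal/mol above the reactant at its lowest located minimum, in free energy (harmonic, 1 atm) at ωB97M-V/def2-TZVP//B3LYP-D3(BJ)/def2-SVP in the gas phase. The treatment of low modes after Grimme places each vibration's entropy between that of a harmonic oscillator and that of a free rotor, closer to the rotor the softer the vibration, while zero-point energy and enthalpy stay harmonic. With that treatment the step has a barrier of 35.4 kcal/mol above the reactant at its lowest located minimum, in free energy (low modes after Grimme, 1 atm) at ωB97M-V/def2-TZVP//B3LYP-D3(BJ)/def2-SVP in the gas phase. A change of standard state leads to a barrier of 35.3 kcal/mol above the reactant at its lowest located minimum, in free energy (harmonic, 1 M) at ωB97M-V/def2-TZVP//B3LYP-D3(BJ)/def2-SVP in the gas phase and, with the low modes treated after Grimme, to a barrier of 35.4 kcal/mol above the reactant at its lowest located minimum, in free energy (low modes after Grimme, 1 M) at ωB97M-V/def2-TZVP//B3LYP-D3(BJ)/def2-SVP in the gas phase.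

Where does the count begin? The reactant at its lowest located minimum is one starting point, and the minimum at the reactant end of the path is another. From that second minimum the step has a barrier of 38.1 kcal/mol above the minimum at the reactant end of the path, in electronic energy at ωB97M-V/def2-TZVP//B3LYP-D3(BJ)/def2-SVP in the gas phase.

Where does the step lead? The step has a reaction energy between the minima at the two ends of the path, in electronic energy at ωB97M-V/def2-TZVP//B3LYP-D3(BJ)/def2-SVP in the gas phase that comes to 21.9 kcal/mol. The path shows a reaction energy between the minima at the two ends of the path, in electronic energy at B3LYP-D3(BJ)/def2-SVP in the gas phase that comes to 10.5 kcal/mol.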